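As drawn, the reaction `C/[C:9](O)=[C:4](O)\[C:1](N)=[CH:5]/N>>C[C@@:9]1(O)[C:4](O)=[C:1](N)[C@@H:5]1N` has a hydroxyl group or an amino group on each of its four reacting carbons. A class here gathers steps in which the same bonds change; in this step a carbon-carbon bond forms, a carbon-carbon single bond becomes a double bond and two carbon-carbon double bonds become single bonds; its fellow members are steps that start from one molecule, from a public data set, recomputed here. For the class it counts which bonds change and which of them share an atom, nothing else in the molecule; no member has more than 10 non-hydrogen atoms.

The reactant is an open-chain conjugated diene, a single molecule whose carbon chain runs C9, C4, C1, C5. Its double bonds are drawn between C9 and C4 and between C1 and C5, each with a defined geometry, and a single bond joins C4 to C1. Hydroxyl groups stand on C9 and C4, and amino groups on C1 and C5. The end carbon C9 also bears a methyl group, and the other end carbon, C5, bears a hydrogen. The two ends of this one chain are the atoms that become bonded to each other: C9-C5 forms. C4-C9 drops to a single bond, C1-C5 drops to a single bond, and C4-C1 rises to a double bond. The product is a cyclobutene, a four-membered carbon ring. In it C9 and C5 are saturated stereocentres with their configurations drawn, C9 bearing the methyl and hydroxyl groups and C5 the amino group and the hydrogen.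

B3LYP-D3(BJ)/def2-SVP, gas phase, for energies, geometries and harmonic frequencies alike; in this class one molecule passes through the saddle point, and both barriers count from the minimum at the reactant end of the path. Vibrations keep half a quantum each even at absolute zero: the zero-point energy; its change on the way to the saddle point goes into the barrier. This step's barrier is 42.6 kcal/mol in electronic energy and 41.4 kcal/mol with zero-point energy: a correction of -1.2 kcal/mol. In the 344 steps counted for this class the median correction is -1.3 kcal/mol, four in five from -1.8 kcal/mol to -0.8 kcal/mol; this step's correction lies inside that range. On a further step of the class take 1.3 kcal/mol off the electronic barrier and keep a margin of 0.5 kcal/mol: that held in at least four of five counted steps. For this step the median correction gives 41.3 kcal/mol, the computed barrier 41.4 kcal/mol: a gap of 0.1 kcal/mol, inside the margin.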